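On seeing the two structures, the forecaster thought of a carbamoyl group walking from carbon to oxygen within one molecule. Let us put them on the board: the reactant is `C[C@@H:6]([C:1](O)=[O:2])[C:3](N)=O` and the product is `C/[CH:6]=[C:1](\O)[O:2][C:3](N)=O`. C6 carries a methyl group, the acid carbon C1 and the carbamoyl carbon C3. In the product C3 sits on O2, and C6 and C1 are drawn with a double bond between them. So C6-C3 breaks, C3-O2 forms, C6-C1 rises to a double bond, and C1-O2 drops to a single bond. The reacting atoms C6, C1, O2 and C3 form a ring of four atoms at the transition state.

The forecaster reasoned that such a small ring would be costly. It reasoned that a carbon-carbon sigma bond would have to give way while the oxygen approaches at an angle that should overlap poorly. It thought that nothing in the molecule would compensate for this, and it expected only some softening from the amino group and the carbonyl oxygen on C3. The forecaster judged the enol carbamate to be the less stabilised arrangement, so it expected the transition state to lie toward the product side. From that position it expected the breaking bond to be well stretched and the new bond to be already fairly short.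

Now we turn to the optimised structures, geometry before energy. We start with the bond that goes, with C6-C3 measuring 1.56 Å at the reactant end of the path and then C6-C3 measuring 2.17 Å at the transition state. On this distance, the forecast of 2.08 Å for C6-C3 came out 0.09 Å too short, which counts as a hit. For the bond that comes, the saddle point has C3-O2 measuring 1.79 Å, on the way to C3-O2 measuring 1.35 Å at the product end of the path. The blind forecast of 1.82 Å for C3-O2 at the transition state came out 0.03 Å too long, which counts as a hit.

How far along is each bond in electronic terms? A word on definitions for the board: the bond orders are of Wiberg's kind, in the IAO basis and the charges are IAO charges, at B3LYP-D3(BJ)/def2-SVP. At the saddle point we find a bond order of 0.32 for C6-C3 at the transition state and a bond order of 0.42 for C3-O2. The two bonds inside the acid unit show a bond order of 1.30 for C6-C1 and a bond order of 1.28 for C1-O2. Expressed as progress, C6-C3 stands at 66% of its change in bond order, while C3-O2 stands at 40% of its change in bond order. Averaged, the two forming and breaking bonds have made 53% of their change in bond order on average. As for where the saddle point stands on the path, the blind forecast that the transition state would be late does not hold: the transition state is central.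

What remains is the height of the climb. Our convention for the energies: barriers are counted from the minimum at the reactant end of the path; unless something else is named they are given in electronic energy, in the gas phase, at M06-2X/def2-TZVP//B3LYP-D3(BJ)/def2-SVP. The product side comes with a 19.5 kcal/mol reaction energy in electronic energy between the minima at the two ends of the path at M06-2X/def2-TZVP//B3LYP-D3(BJ)/def2-SVP in the gas phase. Two other functionals give us a 70.9 kcal/mol barrier in electronic energy above the minimum at the reactant end of the path at B3LYP-D3(BJ)/def2-SVP in the gas phase and a 71.9 kcal/mol barrier in electronic energy above the minimum at the reactant end of the path at ωB97M-V/def2-TZVP//B3LYP-D3(BJ)/def2-SVP in the gas phase. The reference value on our board is a 72.7 kcal/mol barrier in electronic energy above the minimum at the reactant end of the path at M06-2X/def2-TZVP//B3LYP-D3(BJ)/def2-SVP in the gas phase. Against that number, the blind forecast of 49.0 kcal/mol for the barrier in electronic energy above the minimum at the reactant end of the path at M06-2X/def2-TZVP//B3LYP-D3(BJ)/def2-SVP in the gas phase came out 23.7 kcal/mol too low.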